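`C[C:3]1=[C:8](C)[C@H:5](CC#N)[C:7]1=O`

The reactant end holds a ring of four carbon atoms: C3, C8, C5 and C7. Going round it, C3 carries a methyl group and is double-bonded to C8, which carries a second methyl group. C8 is singly bonded to C5, a ring carbon with one hydrogen and a cyanomethyl side chain, drawn with a defined configuration. C5 is singly bonded to C7, the carbonyl carbon, and C7 closes the ring back to C3. The reaction as drawn is `C[C:3]1=[C:8](C)[C@H:5](CC#N)[C:7]1=O>>C[C:3](/[C:8](C)=[CH:5]/CC#N)=[C:7]=O`.

As drawn, from left to right, this step is an electrocyclic ring opening of a cyclobutenone to a vinylketene.

Reading the two sides against each other, C7-C5 breaks and the ring is lost: the product side has no ring at all. C7-C3 rises to a double bond, which leaves C7 with two double bonds, one to C3 and one to oxygen. C8-C5 rises to a double bond, and C3-C8 drops to a single bond. The two methyl groups stay on C3 and C8, C5 keeps its hydrogen and its side chain, and the cyano group at the end of that chain is drawn alike on both sides. The open chain of the product runs from C7 through C3 and C8 to C5.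

Now to the path itself. Here the level is B3LYP-D3(BJ)/def2-SVP in the gas phase, energies are told in electronic energy and a barrier is measured from the minimum at the reactant end of the path, save where something else is named. Alongside that, by bond order is meant the Wiberg bond order in the IAO basis, by charge the IAO charge.

The bond to look at on the climb is C7-C5, the one drawn as breaking. Once 23% of the stretch of the path in which the bonds change lies behind, the electronic energy at B3LYP-D3(BJ)/def2-SVP in the gas phase has come to 16.4 kcal/mol above the minimum at the reactant end of the path; C7-C5 measures 1.74 Å (bond order 0.80).

How high is the barrier on this path? The calculation gives a barrier of 27.8 kcal/mol in electronic energy above the minimum at the reactant end of the path at B3LYP-D3(BJ)/def2-SVP in the gas phase. Beside it stands a barrier of 30.9 kcal/mol in electronic energy above the minimum at the reactant end of the path at ωB97M-V/def2-TZVP//B3LYP-D3(BJ)/def2-SVP in the gas phase.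

Where does the transition state lie? 62% of the stretch of the path in which the bonds change lies before the transition state.

And how far has the bond change come at that saddle point? Judged by how far the bond change has come at the transition state, 60% (under 40% early, over 60% late), the transition state is central; the per cent of the stretch says where it lies on the way, which is another measure. The path has a single stage.

How long is C7-C5 on the other side of the transition state, and what bond order does it keep there? Once 75% of the stretch of the path in which the bonds change lies behind, the electronic energy at B3LYP-D3(BJ)/def2-SVP in the gas phase has come to 25.2 kcal/mol above the minimum at the reactant end of the path; C7-C5 measures 2.30 Å (bond order 0.22). From the point at 75% of that stretch the energy has 17.0 kcal/mol yet to fall to the minimum at the product end of the path. Next comes a reaction energy of 8.2 kcal/mol in electronic energy between the minima at the two ends of the path at B3LYP-D3(BJ)/def2-SVP in the gas phase.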